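On seeing `C=C(C)[N+:8](C)([CH3:5])[O-:4]` and `C=C(C)[N:8](C)[O:4][CH3:5]`, the forecaster thought of a shift of a methyl group from the positively charged nitrogen onto the negatively charged oxygen next to it. As drawn, N8 carries the isopropenyl group, two methyl groups and the oxide oxygen O4, and the methyl carbon that moves is C5. In the labelled form the step is `C=C(C)[N+:8](C)([O-:4])[CH3:5]>>C=C(C)[N:8](C)[O:4][CH3:5]`. The bond C5-N8 breaks and the bond C5-O4 forms, and the product carries no formal charges.

The forecaster reasoned that the migrating carbon would have to bridge N8 and O4 in a triangular arrangement. It reasoned that a saturated methyl group would have no pi system to support a partly bonded state. The forecaster argued that the nitrogen-oxygen bond would be short, so that both partial bonds to C5 should be long and weak at once. The forecaster expected the two distances to come out almost equal, with the distance to nitrogen expected to be the slightly shorter one. The forecaster pictured the methyl group sitting nearly symmetrically above the nitrogen-oxygen bond, and it reasoned that this constraint should decide the look of the transition state in spite of the expected release of energy. The barrier should, in the forecaster's view, reflect the cost of that bridged arrangement. The isopropenyl group was thought to take no direct part in the shift.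

The geometry comes before the energies. The optimised saddle point has a single imaginary frequency of 876i cm-1, and the path has a single stage. The migrating carbon starts from a C5-N8 distance of 1.50 Å at the reactant end of the path. At the saddle point the calculation finds a C5-N8 distance of 1.79 Å at the transition state. For this breaking bond, the forecast of 2.02 Å for C5-N8 is 0.23 Å longer than the calculated value. The new contact to oxygen shows a C5-O4 distance of 1.88 Å, on its way to a C5-O4 distance of 1.41 Å at the product end of the path. The blind forecast of 2.08 Å for C5-O4 at the transition state is 0.20 Å longer than the calculated value.

How far have the two bonds come at that point? A word on the quantities used: the charges are IAO charges and the bond orders are of Wiberg's kind, in the IAO basis, at B3LYP-D3(BJ)/def2-SVP. The analysis yields a bond order of 0.51 for C5-N8 at the transition state and a bond order of 0.39 for C5-O4. Expressed as progress, C5-N8 stands at 45% of its change in bond order, and C5-O4 stands at 36% of its change in bond order. On average the two forming and breaking bonds stand at 41% of their change in bond order. As to the position of the saddle point along the path, the blind forecast that the transition state would be central holds: this is a central transition state.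

The charges on the three atoms are read in pairs. Nitrogen carries 0.28 e on N8 at the reactant end of the path and 0.09 e on N8 at the transition state. Oxygen carries -0.70 e on O4 at the reactant end of the path and -0.56 e on O4 at the transition state. The methyl carbon carries -0.29 e on C5 at the reactant end of the path and -0.15 e on C5 at the transition state.

What remains is the energy. The convention is this: barriers are counted from the minimum at the reactant end of the path; unless something else is named they are given in electronic energy, in the gas phase, at ωB97M-V/def2-TZVP//B3LYP-D3(BJ)/def2-SVP. Between the two minima the calculation gives a -16.8 kcal/mol reaction energy in electronic energy between the minima at the two ends of the path at ωB97M-V/def2-TZVP//B3LYP-D3(BJ)/def2-SVP in the gas phase. The saddle point itself stands at a barrier in electronic energy above the minimum at the reactant end of the path at ωB97M-V/def2-TZVP//B3LYP-D3(BJ)/def2-SVP in the gas phase that comes to 54.9 kcal/mol. On this height, the blind forecast of 39.0 kcal/mol for the barrier in electronic energy above the minimum at the reactant end of the path at ωB97M-V/def2-TZVP//B3LYP-D3(BJ)/def2-SVP in the gas phase lies 15.9 kcal/mol under the calculated value.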